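`O=[C:3]1[CH2:5][C:6](Cl)=[CH:7][C@H:2](c2ccccc2)[O:1]1`

C2 carries the phenyl group and is bonded to the ring oxygen O1. C3 is the ring carbonyl carbon, and the methylene C5 stands next to it. C6 carries the chlorine and is double-bonded to C7, which joins back to C2. These atoms close a six-membered ring.

The step as drawn is `O=[C:3]1[CH2:5][C:6](Cl)=[CH:7][C@H:2](c2ccccc2)[O:1]1>>O=[C:3]=[O:1].Cl[C:6](=[CH2:5])/[CH:7]=[CH:2]\c1ccccc1`. The step drawn here, read from left to right, is a retro-hetero-Diels-Alder loss of carbon dioxide from a 3,6-dihydro-2-pyranone to a diene.

Two bonds break, C5-C3 and C2-O1. C5-C6 rises to a double bond, C7-C2 rises to a double bond, O1-C3 rises to a double bond, and C6-C7 drops to a single bond.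

How hard should that be, from the structures alone? The forecaster judged that expelling a small, very stable triatomic should rank this among the easier cycloreversions. The forecaster reasoned that the phenyl group on C2 should lower the cost of breaking C2-O1. Two sigma bonds would still have to go in one step, and that should put a price on the climb. The forecaster expected an accessible barrier all the same.

For the overall energy, the forecaster pictured two sigma bonds traded for a new pi bond in carbon dioxide and a new pi bond in the diene. The stability of carbon dioxide and the conjugation of the diene with the phenyl group should make the fragmentation run downhill. The cis arrangement of the two groups on the new double bond should give a little of that back.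

Now the numbers: what follows is electronic energy at ωB97M-V/def2-TZVP on geometries from B3LYP-D3(BJ)/def2-SVP in the gas phase wherever nothing else is named, with each barrier counted from the reactant at its lowest located minimum. The calculation gives a 44.0 kcal/mol barrier in electronic energy above the reactant at its lowest located minimum at ωB97M-V/def2-TZVP//B3LYP-D3(BJ)/def2-SVP in the gas phase. On the height of this saddle point, the blind forecast of 36.0 kcal/mol for the barrier in electronic energy above the reactant at its lowest located minimum at ωB97M-V/def2-TZVP//B3LYP-D3(BJ)/def2-SVP in the gas phase was 8.0 kcal/mol too low.

The same saddle point can be quoted on several rungs. Next on the ladder comes a 41.6 kcal/mol barrier in electronic energy with zero-point energy above the reactant at its lowest located minimum at ωB97M-V/def2-TZVP//B3LYP-D3(BJ)/def2-SVP in the gas phase. The enthalpy rung carries a 41.7 kcal/mol barrier in enthalpy above the reactant at its lowest located minimum at ωB97M-V/def2-TZVP//B3LYP-D3(BJ)/def2-SVP in the gas phase. The harmonic free-energy rung stands at a 42.4 kcal/mol barrier in free energy (harmonic, 1 atm) above the reactant at its lowest located minimum at ωB97M-V/def2-TZVP//B3LYP-D3(BJ)/def2-SVP in the gas phase.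

Grimme's treatment of low modes gives each vibration an entropy between that of a harmonic oscillator and that of a free rotor, closer to the rotor the softer the vibration, while zero-point energy and enthalpy stay harmonic. With that treatment, the free-energy rung stands at a 41.8 kcal/mol barrier in free energy (low modes after Grimme, 1 atm) above the reactant at its lowest located minimum at ωB97M-V/def2-TZVP//B3LYP-D3(BJ)/def2-SVP in the gas phase.

The last rung is the standard state. On the harmonic side it carries a 42.4 kcal/mol barrier in free energy (harmonic, 1 M) above the reactant at its lowest located minimum at ωB97M-V/def2-TZVP//B3LYP-D3(BJ)/def2-SVP in the gas phase. The Grimme side has a 41.8 kcal/mol barrier in free energy (low modes after Grimme, 1 M) above the reactant at its lowest located minimum at ωB97M-V/def2-TZVP//B3LYP-D3(BJ)/def2-SVP in the gas phase.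

Where does the step lead? The path ends with a 0.1 kcal/mol reaction energy in electronic energy between the minima at the two ends of the path at ωB97M-V/def2-TZVP//B3LYP-D3(BJ)/def2-SVP in the gas phase. The geometry method gives a -2.1 kcal/mol reaction energy in electronic energy between the minima at the two ends of the path at B3LYP-D3(BJ)/def2-SVP in the gas phase. The separate molecules show a 3.2 kcal/mol reaction energy in electronic energy between the separate, relaxed molecules of the two sides at ωB97M-V/def2-TZVP//B3LYP-D3(BJ)/def2-SVP in the gas phase. The blind forecast of -10.0 kcal/mol for the reaction energy in electronic energy between the separate, relaxed molecules of the two sides at ωB97M-V/def2-TZVP//B3LYP-D3(BJ)/def2-SVP in the gas phase was 13.2 kcal/mol too low.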